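The forecaster could see the structures, the bonds that change, the level and the medium. It could see no number of the calculation.

The step drawn here, read from left to right, is a [2+2] cycloaddition of two ketenes to a 4-alkylidene beta-lactone (the diketene type).

Partner A is `CCC=[C:8]=[O:9]`, which bears C8 and O9, and partner B is `O=[C:2]=[CH:1]Br`, which bears C1 and C2. C1 carries the bromine, and C2 is the central carbon of that ketene. In partner A, C8 is the central carbon, double-bonded to O9 and to the carbon that bears the ethyl group. Two bonds form, C1-C8 and C2-O9, while C1-C2 and C8-O9 each drop to a single bond. The product is drawn with a four-membered ring, and it keeps a carbonyl group and a double bond outside the ring.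

How would the two new bonds be expected to form? The forecaster reasoned that C1 should act as the nucleophilic end and attack C8, the electrophilic central carbon. It expected electron density to flow onto O9 and that oxygen then to close onto C2. The forecaster concluded that the two bonds would form far from simultaneously, with C1-C8 well advanced and C2-O9 only beginning.

What would the transition state look like? The forecaster judged that a transition state with one bond well along and the other barely started would be central. It expected C1-C8 to be the shorter of the two forming bonds there.

What would the climb cost? The forecaster thought the bromine on C1 should make that carbon less nucleophilic and the first bond harder to form. It expected the ethyl group near C8 to raise the barrier slightly. The forecaster reasoned that the two central ketene carbons must bend and a new ring must close, and it judged that the barrier should carry both costs.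

How long are the forming bonds in the optimised structure? For the new carbon-carbon bond, the calculation has C1-C8 measuring 1.50 Å at the product end of the path and C1-C8 measuring 1.79 Å at the transition state. The forecast of 2.15 Å for C1-C8 came out 0.36 Å too long. The new carbon-oxygen bond shows C2-O9 measuring 1.39 Å at the product end of the path and C2-O9 measuring 2.51 Å at the transition state. The forecast of 2.55 Å for C2-O9 came out 0.04 Å too long, which counts as a hit.

Where on the path does the transition state stand? Bond orders are Wiberg bond orders in the IAO basis and charges are IAO charges, at B3LYP-D3(BJ)/def2-SVP. The optimised structure carries a C1-C8 bond order of 0.54 at the transition state and a C2-O9 bond order of 0.10. C1-C8 stands at 54% of its change in bond order, and C2-O9 stands at 10% of its change in bond order. On average the two forming bonds stand at 32% of their change in bond order. The blind forecast that the transition state would be central does not hold: the transition state is early.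

What motion carries the system over the top? The calculation has a single imaginary frequency of 392i cm-1. C1-C8 makes up 80% of the stretching of the two forming bonds in the imaginary mode, and C2-O9 makes up 20% of the stretching of the two forming bonds in the imaginary mode. Along the path C1-C8 changes before C2-O9, and the path runs in one stage.

Does charge pass between the two molecules on the way up? Partner A has taken up 0.34 e of charge at the transition state, and partner B has given up 0.34 e of charge at the transition state. The frontier orbitals of the separate partners offer two gaps to compare. The gap from the HOMO of partner A to the LUMO of partner B at B3LYP-D3(BJ)/def2-SVP, 3.9 eV, is smaller than the gap from the HOMO of partner B to the LUMO of partner A at B3LYP-D3(BJ)/def2-SVP, 5.5 eV.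

What does the step cost and release? Unless something else is named, an energy here is an electronic energy with zero-point energy at ωB97M-V/def2-TZVP on geometries from B3LYP-D3(BJ)/def2-SVP in the gas phase, and a barrier is counted from the separated molecules. Over the whole step, the calculation arrives at a -29.0 kcal/mol reaction energy in electronic energy with zero-point energy between the separate, relaxed molecules of the two sides at ωB97M-V/def2-TZVP//B3LYP-D3(BJ)/def2-SVP in the gas phase.

How is the climb shared between the partners? The electronic distortion energy of partner A at B3LYP-D3(BJ)/def2-SVP in the gas phase, 19.6 kcal/mol, is larger than that of partner B, 8.9 kcal/mol. The 19.6 kcal/mol of electronic energy to distort partner A, the 8.9 kcal/mol of electronic energy to distort partner B and the electronic interaction energy of -12.0 kcal/mol between them add up to the barrier of 16.5 kcal/mol in electronic energy above the separated molecules at B3LYP-D3(BJ)/def2-SVP in the gas phase.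

How high is the barrier across the methods tried? The barrier in electronic energy with zero-point energy above the separated molecules in the gas phase, always with the saddle point and the minima on both sides as optimised at B3LYP-D3(BJ)/def2-SVP, comes to 17.4 kcal/mol at B3LYP-D3(BJ)/def2-SVP, 20.9 kcal/mol at B3LYP/6-31G(d), 15.2 kcal/mol at PBE0-D3(BJ)/def2-TZVP, 20.9 kcal/mol at ωB97X-D/def2-TZVP and 19.5 kcal/mol at ωB97M-V/def2-TZVP. The blind forecast of 28.0 kcal/mol for the barrier in electronic energy with zero-point energy above the separated molecules at ωB97M-V/def2-TZVP//B3LYP-D3(BJ)/def2-SVP in the gas phase came out 8.5 kcal/mol too high.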